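A: Take the ring as drawn, `O=[c:5]1[o:6][c:3](-c2ccc(Cl)cc2)[n:9][s:2]1`: the 4-chlorophenyl group sits on C3, and C3 is also bonded to O6 and N9. The partner ring, `O=[c:5]1[o:6][c:3](-c2ncco2)[n:9][s:2]1`, carries an oxazol-2-yl group on that same atom. Nothing else differs.

B: And what happens to the ring?

A: The step as drawn is `O=[c:5]1[o:6][c:3](-c2ccc(Cl)cc2)[n:9][s:2]1>>O=[C:5]=[O:6].Clc1ccc([C:3]#[N+:9][S-:2])cc1`. C3-O6 breaks, S2-C5 breaks, and carbon dioxide separates from `[S-][N+]#Cc1ccc(Cl)cc1`. The oxazol-2-yl member does the same, as `O=[c:5]1[o:6][c:3](-c2ncco2)[n:9][s:2]1>>O=[C:5]=[O:6].c1coc([C:3]#[N+:9][S-:2])n1`.

B: So the change stands directly on an atom that loses a bond, and S2 is reached from C3 through N9. What was anticipated from the structures alone?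

A: The forecaster reasoned that the group on C3 could help by taking up electron density as C3-O6 stretched. The forecaster judged that the oxazol-2-yl group would accept that density more strongly than the 4-chlorophenyl group. The carbon between its ring nitrogen and ring oxygen was thought to give it that pull. The forecaster assumed that the two closed rings would be stabilised alike. The forecaster expected the oxazol-2-yl member to have the lower barrier. The forecaster reasoned that the group would act only through conjugation, and it guessed a value for the gap on that ground.

B: The level is ωB97M-V/def2-TZVP//B3LYP-D3(BJ)/def2-SVP in the gas phase and the energies are given in electronic energy, unless something else is named; a barrier is counted from the reactant at its lowest located minimum. On the order of the two barriers, the blind forecast that the oxazol-2-yl member would have the lower barrier does not hold: the barrier in electronic energy above the reactant at its lowest located minimum at ωB97M-V/def2-TZVP//B3LYP-D3(BJ)/def2-SVP in the gas phase for the 4-chlorophenyl member, 42.0 kcal/mol, is lower than that for the oxazol-2-yl member, 45.7 kcal/mol. The blind forecast of 1.5 kcal/mol for the gap by which the oxazol-2-yl member would lie below the other, both barriers taken in electronic energy above the reactant at its lowest located minimum at ωB97M-V/def2-TZVP//B3LYP-D3(BJ)/def2-SVP in the gas phase, came out 5.2 kcal/mol too large.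

A: In the calculation, the barrier in electronic energy above the reactant at its lowest located minimum at ωB97M-V/def2-TZVP//B3LYP-D3(BJ)/def2-SVP in the gas phase of the oxazol-2-yl member lies 3.7 kcal/mol above that of the 4-chlorophenyl member.

B: What do the two transition states look like, bond by bond?

A: The group stands on C3. The next bond to ask about is C3-O6. By bond order is meant the Wiberg bond order in the IAO basis, by charge the IAO charge, at B3LYP-D3(BJ)/def2-SVP. In the optimised structures, C3-O6 at the transition state of the 4-chlorophenyl member, 2.05 Å, is longer than that bond at the transition state of the oxazol-2-yl member, 1.99 Å.

B: And the bond on the other side of the ring, S2-C5?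

A: S2-C5 at the transition state of the 4-chlorophenyl member, 2.20 Å, is shorter than that bond at the transition state of the oxazol-2-yl member, 2.25 Å.

B: How do the two bonds stand within each member?

A: C3-O6 is further along than S2-C5 at the transition state of the 4-chlorophenyl member, and at the transition state of the oxazol-2-yl member, S2-C5 is less advanced than C3-O6. On the position along the path, the transition state is late in both members.

B: What charges sit on the two ends of the bond at the substituted carbon?

A: The charge on C3 at the transition state of the 4-chlorophenyl member, 0.29 e, is more positive than that at the transition state of the oxazol-2-yl member, 0.26 e, and the charge on O6 at the transition state of the oxazol-2-yl member, -0.40 e, is more positive than that at the transition state of the 4-chlorophenyl member, -0.43 e. For the other pair of atoms, the two members are about the same in the charge on S2 and the charge on C5, all at the transition state.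

B: Where does the step end?

A: The reaction energy in electronic energy between the separate, relaxed molecules of the two sides at ωB97M-V/def2-TZVP//B3LYP-D3(BJ)/def2-SVP in the gas phase for the 4-chlorophenyl member, 22.3 kcal/mol, and that for the oxazol-2-yl member, 22.3 kcal/mol, are about the same.

B: And the barriers at the level of the geometries?

A: The barrier in electronic energy above the reactant at its lowest located minimum at B3LYP-D3(BJ)/def2-SVP in the gas phase for the oxazol-2-yl member, 37.2 kcal/mol, is higher than that for the 4-chlorophenyl member, 34.2 kcal/mol.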